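I start from the reaction as drawn: `c1csc([C:5]#[N+:1][O-:4])c1.C/[CH:6]=[CH:3]/Cl>>C[C@@H:6]1[C:5](c2cccs2)=[N:1][O:4][C@H:3]1Cl`.

Two bonds have to be made: C5-C6 and O4-C3. No bond is drawn as breaking outright. C6-C3 drops to a single bond. C5-N1 is drawn triple on the left and double on the right. A ring of five atoms closes: C5, N1, O4, C3 and C6. The thiophene ring stays on C5, the chlorine stays on C3 and the methyl group stays on C6.

As drawn, from left to right, this step is a 1,3-dipolar cycloaddition of a nitrile oxide to an alkene.

Now my questions. How high is the climb to the saddle point? From which point do I count it? What happens to the number when I keep the geometries and change the method? What happens when I surround the molecules with a continuum? And where does the step end?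

I fix my convention now: here the level is ωB97M-V/def2-TZVP//B3LYP-D3(BJ)/def2-SVP in the gas phase, energies are told in electronic energy and a barrier is measured from the separated molecules, save where something else is named. For the two molecules coming in from apart, I get a barrier that comes to 15.2 kcal/mol above the separated molecules, in electronic energy at ωB97M-V/def2-TZVP//B3LYP-D3(BJ)/def2-SVP in the gas phase. I commit to that as my reference and turn to the zero.

The two partners also form a complex at the reactant end of the path. That minimum is a starting point of its own. Taking it as my zero, I find a barrier that comes to 20.9 kcal/mol above the complex of the two partners, in electronic energy at ωB97M-V/def2-TZVP//B3LYP-D3(BJ)/def2-SVP in the gas phase.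

I want the gap between the two zeros, and I take it at the level of the geometries. Counted from the complex of the two partners the barrier in electronic energy at B3LYP-D3(BJ)/def2-SVP in the gas phase is 8.2 kcal/mol higher than counted from the separated molecules. The depth of the complex is no sharp number here: in a double-zeta basis close partners borrow each other's basis functions, and that lowers both the complex and the transition state by a few kcal/mol against the separated molecules.

Next I vary the method. With the saddle point and the minima on both sides kept as optimised at B3LYP-D3(BJ)/def2-SVP, the barrier in electronic energy above the separated molecules in the gas phase comes to 10.9 kcal/mol at B3LYP-D3(BJ)/def2-SVP, 11.3 kcal/mol at PBE0-D3(BJ)/def2-SVP, 15.6 kcal/mol at ωB97X-D/6-311+G(d,p), 17.5 kcal/mol at ωB97X-D/def2-TZVP and 15.2 kcal/mol at ωB97M-V/def2-TZVP.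

Now I take them one at a time against the geometry's own level. With B3LYP-D3(BJ)/def2-SVP as the reference, PBE0-D3(BJ)/def2-SVP//B3LYP-D3(BJ)/def2-SVP moves the barrier, counted from the separated molecules, by no more than 0.4 kcal/mol, in electronic energy in the gas phase: the two values count as about the same. The next two comparisons share one functional. With B3LYP-D3(BJ)/def2-SVP as the reference, ωB97X-D/6-311+G(d,p)//B3LYP-D3(BJ)/def2-SVP gives a barrier, counted from the separated molecules, that is 4.7 kcal/mol higher, in electronic energy in the gas phase. With B3LYP-D3(BJ)/def2-SVP as the reference, ωB97X-D/def2-TZVP//B3LYP-D3(BJ)/def2-SVP gives a barrier, counted from the separated molecules, that is 6.6 kcal/mol higher, in electronic energy in the gas phase.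

I add the continuum models last. One solvent gets two models. Going from the gas phase to a conductor-like polarizable continuum model of acetonitrile at B3LYP-D3(BJ)/def2-SVP, in electronic energy, moves the barrier, counted from the separated molecules, by 0.9 kcal/mol: the two values count as about the same. Going from the gas phase to the SMD (solvation model based on density) continuum model of acetonitrile at B3LYP-D3(BJ)/def2-SVP, in electronic energy, moves the barrier, counted from the separated molecules, by 0.8 kcal/mol: the two values count as about the same. The second solvent gets two models as well. Going from the gas phase to a conductor-like polarizable continuum model of toluene at B3LYP-D3(BJ)/def2-SVP, in electronic energy, moves the barrier, counted from the separated molecules, by 0.5 kcal/mol: the two values count as about the same. Going from the gas phase to the SMD (solvation model based on density) continuum model of toluene at B3LYP-D3(BJ)/def2-SVP, in electronic energy, raises the barrier, counted from the separated molecules, by 1.4 kcal/mol.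

Where does the step lead? The step has a reaction energy of -47.6 kcal/mol between the minima at the two ends of the path, in electronic energy at ωB97M-V/def2-TZVP//B3LYP-D3(BJ)/def2-SVP in the gas phase. I also find a reaction energy of -37.4 kcal/mol between the minima at the two ends of the path, in electronic energy at B3LYP-D3(BJ)/def2-SVP in the gas phase.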